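`c1ccc(O[C:5](/[CH:7]=[CH:3]\[CH:1]=[CH2:6])=[CH2:2])cc1>>c1ccc(O[C:5]2=[CH:7][CH:3]=[CH:1][CH2:6][CH2:2]2)cc1`

`Clc1ccccc1[C:5](/[CH:7]=[CH:3]\[CH:1]=[CH2:6])=[CH2:2]>>Clc1ccccc1[C:5]1=[CH:7][CH:3]=[CH:1][CH2:6][CH2:2]1`

As drawn, from left to right, either reaction is a 6 pi electrocyclic ring closure.

In the phenoxy member and the 2-chlorophenyl member alike, the reacting chain is the same conjugated triene of six carbon atoms, running C2, C5, C7, C3, C1, C6, with a double bond at each end and one in the middle. The middle double bond, C7-C3, is drawn cis, with C5 and C1 on one side of it. Ring closure joins the two methylene ends: C6-C2 forms, and no bond breaks. C5-C2, C3-C7 and C6-C1 each drop to a single bond, while C7-C5 and C1-C3 each rise to a double bond. The one group that differs stands on C5, which is bonded to C2, an end of the new bond; C5 itself is no end of it. In the phenoxy member, an oxygen atom links C5 to an unsubstituted phenyl ring. In the 2-chlorophenyl member, a benzene ring is bonded directly to C5 and carries chlorine on the ring carbon next to the point of attachment. Each product is a cyclohexadiene, a six-membered carbocycle with two conjugated double bonds. In each, C6 and C2 are adjacent methylene carbons, and the group stays on C5, an alkene carbon of the ring.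

The two barriers have the same kind of zero: the reactant at its lowest located minimum; the energies at both levels rest on the geometries optimised at B3LYP-D3(BJ)/def2-SVP; a gap is called only where it is larger than 1.0 kcal/mol; electronic energy and the gas phase apply to every barrier here. The barriers at B3LYP-D3(BJ)/def2-SVP are 26.9 kcal/mol for the phenoxy member and 25.6 kcal/mol for the 2-chlorophenyl member; the gap is 1.3 kcal/mol, and the lower barrier is the 2-chlorophenyl member's. For the phenoxy member the barrier at ωB97M-V/def2-TZVP is 29.3 kcal/mol, for the 2-chlorophenyl member it is 28.3 kcal/mol; at 1.0 kcal/mol apart the two are too close to call. Between B3LYP-D3(BJ)/def2-SVP and ωB97M-V/def2-TZVP the two barriers move by +2.4 kcal/mol (the phenoxy member) and +2.7 kcal/mol (the 2-chlorophenyl member); with its sign, as the 2-chlorophenyl member's barrier less the phenoxy member's, the gap reads -1.3 kcal/mol and then -1.0 kcal/mol: a move of 0.3 kcal/mol. Taking the counted pairs of the class together, 108 pairs of 88 reactions, a barrier's move has a median size of 2.4 kcal/mol, a gap's move one of 0.7 kcal/mol, and eight of ten gaps move by no more than 1.4 kcal/mol; of the 74 pairs whose gap is called at B3LYP-D3(BJ)/def2-SVP, the order at ωB97M-V/def2-TZVP is the same in 47, the reverse in none and too close to call in 27; this pair is among those counted. Turning to a further pair of the class, the gap at ωB97M-V/def2-TZVP is usually found within 1.4 kcal/mol of the gap at B3LYP-D3(BJ)/def2-SVP; a single barrier is another matter: its median move, 2.4 kcal/mol, is at least twice the gap's, 0.7 kcal/mol; how true either level is lies outside these numbers. This pair's own move of the gap, 0.3 kcal/mol, lies within the 1.4 kcal/mol that covers eight cases of ten; the order of the two is called at B3LYP-D3(BJ)/def2-SVP and too close to call at ωB97M-V/def2-TZVP.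

How often such an estimate holds was counted on some computed cases of the class; for further cases it may hold less often.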